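I start with what is drawn. The boron partner is `[CH2:7]=[CH:9][CH2:2][B:5](OC)OC`. B5 carries two methoxy groups and the methylene C2. C2 is joined to C9, and C9 holds the double bond to the terminal C7. The other partner is `CC[CH:3]=[O:4]`: C3 bears an ethyl group, a hydrogen and the double bond to O4.

Now the bonds. C7-C3 forms. B5-O4 forms. C2-B5 breaks. In the product `[CH2:2]=[CH:9][CH2:7][C@@H:3](CC)[O:4][B:5](OC)OC`, C9-C2 rises to a double bond. C7-C9 drops to a single bond. O4-C3 drops to a single bond. I count the reacting atoms: O4, B5, C2, C9, C7, C3. That is a ring of six atoms at the transition state, and here it has the boat shape.

What would one say from the structures alone? The forecaster reasoned that the new bond from boron to oxygen should be very strong. It reasoned that a carbon-carbon single bond would be bought with a weaker carbon-boron bond and the pi part of the carbonyl, so it expected a clearly exothermic step. The forecaster thought the methoxy groups would temper the acidity of boron and so should raise the barrier somewhat. The forecaster judged that the ethyl group would push the barrier up slightly as well. It expected the boat to lie above the chair, so the barrier should be moderately high.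

Now I need an energy, and a convention comes with it: energies are given in electronic energy at ωB97M-V/def2-TZVP//B3LYP-D3(BJ)/def2-SVP in the gas phase, unless something else is named, and a barrier is counted from the separated molecules. For the saddle point the calculation finds a 12.4 kcal/mol barrier in electronic energy above the separated molecules at ωB97M-V/def2-TZVP//B3LYP-D3(BJ)/def2-SVP in the gas phase. On the height of the climb, the blind forecast of 22.0 kcal/mol for the barrier in electronic energy above the separated molecules at ωB97M-V/def2-TZVP//B3LYP-D3(BJ)/def2-SVP in the gas phase came out 9.6 kcal/mol too high. Across the whole step I get a reaction energy in electronic energy between the separate, relaxed molecules of the two sides at ωB97M-V/def2-TZVP//B3LYP-D3(BJ)/def2-SVP in the gas phase that comes to -43.1 kcal/mol. The blind forecast of -29.0 kcal/mol for the reaction energy in electronic energy between the separate, relaxed molecules of the two sides at ωB97M-V/def2-TZVP//B3LYP-D3(BJ)/def2-SVP in the gas phase came out 14.1 kcal/mol too high.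

Next question: from where do I count? With the other starting point the same saddle point shows a 17.6 kcal/mol barrier in electronic energy above the complex of the two partners at ωB97M-V/def2-TZVP//B3LYP-D3(BJ)/def2-SVP in the gas phase.

Then the level. I keep the geometries and change only the method: the barrier in electronic energy above the separated molecules in the gas phase, always with the saddle point and the minima on both sides as optimised at B3LYP-D3(BJ)/def2-SVP, comes to 7.0 kcal/mol at B3LYP-D3(BJ)/def2-SVP, 12.6 kcal/mol at B3LYP-D3(BJ)/def2-TZVP, 6.2 kcal/mol at M06-2X/6-31G(d), 8.6 kcal/mol at PBE0-D3(BJ)/def2-TZVP and 12.4 kcal/mol at ωB97M-V/def2-TZVP. I go through the shifts one by one. For the same functional, set against B3LYP-D3(BJ)/def2-SVP, B3LYP-D3(BJ)/def2-TZVP//B3LYP-D3(BJ)/def2-SVP raises the barrier, counted from the separated molecules, by 5.6 kcal/mol, both in electronic energy in the gas phase. With the next functional, set against B3LYP-D3(BJ)/def2-SVP, PBE0-D3(BJ)/def2-TZVP//B3LYP-D3(BJ)/def2-SVP raises the barrier, counted from the separated molecules, by 1.7 kcal/mol, both in electronic energy in the gas phase. And the remaining one: set against B3LYP-D3(BJ)/def2-SVP, M06-2X/6-31G(d)//B3LYP-D3(BJ)/def2-SVP moves the barrier, counted from the separated molecules, by 0.7 kcal/mol, which counts as about the same, both in electronic energy in the gas phase.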